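The question is this: when the sulfenic acid `CC(C)[S:3][OH:8]` adds across the triple bond of propyne, `[CH:5]#[C:2]C`, how high is the barrier of the path with sulfur at more substituted carbon and of the path with sulfur at less substituted carbon, and in what do their transition states differ?

Both paths start from these same two molecules and differ in which alkyne carbon takes which atom. In the alkyne, C2 bears the methyl group and C5 is the terminal carbon with its own hydrogen. In the acid, S3 carries the isopropyl group and O8, and O8 carries H8. The acid hands H8 to one alkyne carbon, and its sulfur binds the other.

The path that puts sulfur on C2 is drawn as `C[C:2]#[CH:5].CC(C)[S:3][OH:8]>>CC(C)[S@@:3]([C:2](C)=[CH2:5])=[O:8]`. Here C2-S3 and C5-H8 form and O8-H8 breaks. The product is `[CH2:5]=[C:2](C)[S@@:3](=[O:8])C(C)C`, in which C2 carries S3 and the methyl group, and C5 now holds two hydrogens. The path that puts sulfur on C5 is drawn as `C[C:2]#[CH:5].CC(C)[S:3][OH:8]>>CC(C)[S@:3](/[CH:5]=[CH:2]/C)=[O:8]`. The two carbons swap their roles: C5-S3 and C2-H8 form and O8-H8 breaks. The product is `C/[CH:2]=[CH:5]/[S@:3](=[O:8])C(C)C`, in which the methyl group and S3 stand on different carbons. Both products keep the oxygen on sulfur, with S3-O8 going from a single to a double bond, and each has a carbon-carbon double bond where the alkyne had its triple bond.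

Three questions are open. How far have the changing bonds come at each transition state? How high is each barrier? Where do the two transition states differ?

For the structures ahead, the charges are IAO charges and the bond orders are of Wiberg's kind, in the IAO basis, at B3LYP-D3(BJ)/def2-SVP.

Start with the path that puts sulfur on C2. How long are the two new bonds, and how does O8-H8 stand? The optimised structure has 1.45 Å for C5-H8 and 2.39 Å for C2-S3 and 1.16 Å for O8-H8 at the transition state of the sulfur at more substituted carbon path. Setting the breaking bond beside the new bond to the same hydrogen, O8-H8 and C5-H8 are about equally far along at the transition state of the sulfur at more substituted carbon path.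

Now the path that puts sulfur on C5, with the same questions. In the calculation this path has 1.47 Å for C2-H8 and 2.34 Å for C5-S3 and 1.15 Å for O8-H8 at the transition state of the sulfur at less substituted carbon path. For the hydrogen in transit here, O8-H8 and C2-H8 are about equally far along at the transition state of the sulfur at less substituted carbon path.

The barriers come next. As a convention for all energies, unless the sentence names something else, read every energy as electronic energy at ωB97M-V/def2-TZVP on geometries from B3LYP-D3(BJ)/def2-SVP in the gas phase and every barrier as measured from the separated molecules. Going from the sulfur at more substituted carbon path to the sulfur at less substituted carbon path raises the barrier in electronic energy above the separated molecules at ωB97M-V/def2-TZVP//B3LYP-D3(BJ)/def2-SVP in the gas phase by 2.4 kcal/mol, from 14.4 kcal/mol to 16.8 kcal/mol. On these barriers, the sulfur at more substituted carbon path is favoured over the sulfur at less substituted carbon path, of the paths computed.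

What differs between the two transition states? Take their position along the path: the transition state is early in both paths. Around the migrating hydrogen, the two paths are about the same in the O8-H8 distance, the charge on O8 and the charge on H8, all at the transition state.

How, then, are the charges spread over sulfur and the two alkyne carbons? On sulfur, the charge on S3 at the transition state of the sulfur at less substituted carbon path, 0.60 e, is more positive than that at the transition state of the sulfur at more substituted carbon path, 0.56 e. The alkyne carbons show C5 with a charge of -0.36 e at the transition state of the sulfur at more substituted carbon path and C2 with a charge of -0.01 e. On the other path they show C5 with a charge of -0.23 e at the transition state of the sulfur at less substituted carbon path and C2 with a charge of -0.16 e.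

Do the two products differ in energy? Between the two sides of each reaction, the reaction energy in electronic energy between the separate, relaxed molecules of the two sides at ωB97M-V/def2-TZVP//B3LYP-D3(BJ)/def2-SVP in the gas phase on the sulfur at more substituted carbon path, -30.8 kcal/mol, and that on the sulfur at less substituted carbon path, -30.2 kcal/mol, are about the same.

A second pair of barriers stands beside those given above: the barrier in electronic energy above the separated molecules at B3LYP-D3(BJ)/def2-SVP in the gas phase on the sulfur at more substituted carbon path, 8.4 kcal/mol, is lower than that on the sulfur at less substituted carbon path, 11.3 kcal/mol.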